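Which bonds have to be made and broken, and between which labelled atoms? Read them off the drawing: `[CH:7]#[N+:3][S-:1].CC(C)OC(=O)[CH:6]=[CH2:4]>>CC(C)OC(=O)[C@H:6]1[CH:7]=[N:3][S:1][CH2:4]1`. As drawn, from left to right, this step is a 1,3-dipolar cycloaddition of a nitrile sulfide to an alkene.

On the left you have two molecules. One is the nitrile sulfide. In it, C7 carries one hydrogen and a triple bond to N3, N3 carries the formal plus charge, and S1, bonded to N3, carries the formal minus charge. The other is the isopropyl ester of acrylic acid, with the double bond C6-C4. C6 bears one hydrogen and the ester group, and C4 is a methylene end. What is new on the right? C7-C6 forms, and S1-C4 forms. And what is gone? No bond breaks outright: C6-C4 drops to a single bond, and C7-N3 is drawn double on the right, where the left side has it triple. What do you get? One neutral molecule with no formal charges, built on a five-membered ring of C6, C7, N3, S1 and C4. C6 has four different substituents, namely hydrogen, the ester group, C7 and C4, and the drawing gives it one definite configuration.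

The energies are electronic, in the gas phase; only the level of the energy changes: the geometries are those of B3LYP-D3(BJ)/def2-SVP; each reaction energy is taken between the separate, relaxed molecules of the two sides. From M06-2X/def2-TZVP to ωB97M-V/def2-TZVP this step's reaction energy goes from -47.2 kcal/mol to -52.1 kcal/mol: a shift of -4.9 kcal/mol. Over 792 counted steps of this class, the shift has a median of -6.0 kcal/mol, eight of ten from -6.6 kcal/mol to -5.3 kcal/mol; this step, one of those counted, lies over that span. Given a further step of the class, the reaction energy at ωB97M-V/def2-TZVP is estimated as the one at M06-2X/def2-TZVP less 6.0 kcal/mol, with a margin of 0.7 kcal/mol, that span's farthest reach from its median; what the margin covers is the shift's spread among the counted steps, not the error of either level. For this step the rule yields -47.2 kcal/mol less 6.0 kcal/mol, that is -53.2 kcal/mol; the value computed at ωB97M-V/def2-TZVP is -52.1 kcal/mol, a gap of 1.1 kcal/mol, outside the margin.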